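Before any energy, what do the structures themselves show? The step as drawn is `CC(=O)O[C:2]1=[CH:4][CH:8]=[CH:9][C@H:6]1[SiH:3](C)C>>CC(=O)O[C:2]1=[CH:6][C@H:9]([SiH:3](C)C)[CH:8]=[CH:4]1`. The ring has five carbons. C6 carries one hydrogen and the silyl group, whose silicon bears two methyl groups and a hydrogen. On one side of C6 stands C2, which carries the acetoxy group through its oxygen; on the other side stands C9, with one hydrogen.

The step drawn here, read from left to right, is a [1,5]-sigmatropic shift of a silyl group around a cyclopentadiene ring.

Which bonds have to change? Si3-C9 forms and Si3-C6 breaks. C6-C2 rises to a double bond, and C8-C4 rises to a double bond. C9-C8 drops to a single bond, and C4-C2 drops to a single bond.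

The saddle point and the minima on both sides were optimised at B3LYP-D3(BJ)/def2-SVP in gas phase, and each other level named here is a single point on those geometries. What has to be known is plain enough. How high is the barrier at each level, and how far does the number differ from level to level?

Unless something else is named, an energy here is an electronic energy at B3LYP-D3(BJ)/def2-SVP in the gas phase, and a barrier is counted from the reactant at its lowest located minimum. How high is the saddle point, then? The calculation finds a 15.4 kcal/mol barrier in electronic energy above the reactant at its lowest located minimum at B3LYP-D3(BJ)/def2-SVP in the gas phase.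

What is left once the dispersion term is left out of the energy? That single point has a 16.1 kcal/mol barrier in electronic energy above the reactant at its lowest located minimum at B3LYP/def2-SVP//B3LYP-D3(BJ)/def2-SVP in the gas phase. Does the basis set carry weight? Restoring the dispersion term and changing only the basis set brings a 15.5 kcal/mol barrier in electronic energy above the reactant at its lowest located minimum at B3LYP-D3(BJ)/6-31G(d)//B3LYP-D3(BJ)/def2-SVP in the gas phase. The next test changes the functional and keeps that basis set, with a 13.1 kcal/mol barrier in electronic energy above the reactant at its lowest located minimum at M06-2X/6-31G(d)//B3LYP-D3(BJ)/def2-SVP in the gas phase. Is that number tied to its basis set? Its partner, with a second basis set, has a 13.2 kcal/mol barrier in electronic energy above the reactant at its lowest located minimum at M06-2X/def2-TZVP//B3LYP-D3(BJ)/def2-SVP in the gas phase. One further functional, on the basis set of the geometry, yields a 13.4 kcal/mol barrier in electronic energy above the reactant at its lowest located minimum at PBE0-D3(BJ)/def2-SVP//B3LYP-D3(BJ)/def2-SVP in the gas phase.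

What separates the two sides of the step? The level of the geometry has a reaction energy of 0.1 kcal/mol in electronic energy between the separate, relaxed molecules of the two sides at B3LYP-D3(BJ)/def2-SVP in the gas phase. The next two single points bring a reaction energy of -0.3 kcal/mol in electronic energy between the separate, relaxed molecules of the two sides at B3LYP/def2-SVP//B3LYP-D3(BJ)/def2-SVP in the gas phase and a reaction energy of -0.1 kcal/mol in electronic energy between the separate, relaxed molecules of the two sides at B3LYP-D3(BJ)/6-31G(d)//B3LYP-D3(BJ)/def2-SVP in the gas phase. After them stand a reaction energy of 0.0 kcal/mol in electronic energy between the separate, relaxed molecules of the two sides at M06-2X/6-31G(d)//B3LYP-D3(BJ)/def2-SVP in the gas phase and a reaction energy of 0.1 kcal/mol in electronic energy between the separate, relaxed molecules of the two sides at M06-2X/def2-TZVP//B3LYP-D3(BJ)/def2-SVP in the gas phase. The remaining single point has a reaction energy of -0.1 kcal/mol in electronic energy between the separate, relaxed molecules of the two sides at PBE0-D3(BJ)/def2-SVP//B3LYP-D3(BJ)/def2-SVP in the gas phase.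

How large is each shift in the barrier, counted against the level of the geometry and taken in the same order? At B3LYP-D3(BJ)/def2-SVP, in electronic energy, the D3(BJ) dispersion term moves the barrier, counted from the reactant at its lowest located minimum, by 0.7 kcal/mol, which counts as about the same. With the basis set as the one change, in electronic energy in the gas phase, the change from B3LYP-D3(BJ)/def2-SVP to B3LYP-D3(BJ)/6-31G(d)//B3LYP-D3(BJ)/def2-SVP moves the barrier, counted from the reactant at its lowest located minimum, by 0.1 kcal/mol, which counts as about the same. For the next single point, in electronic energy in the gas phase, the change from B3LYP-D3(BJ)/def2-SVP to M06-2X/6-31G(d)//B3LYP-D3(BJ)/def2-SVP lowers the barrier, counted from the reactant at its lowest located minimum, by 2.3 kcal/mol. Turning to its partner, in electronic energy in the gas phase, the change from B3LYP-D3(BJ)/def2-SVP to M06-2X/def2-TZVP//B3LYP-D3(BJ)/def2-SVP lowers the barrier, counted from the reactant at its lowest located minimum, by 2.2 kcal/mol. Last comes the remaining functional: in electronic energy in the gas phase, the change from B3LYP-D3(BJ)/def2-SVP to PBE0-D3(BJ)/def2-SVP//B3LYP-D3(BJ)/def2-SVP lowers the barrier, counted from the reactant at its lowest located minimum, by 2.1 kcal/mol.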